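A: The forecaster's first thought was for the step as drawn: `c1cc([C:5]2=[CH:8][C@H:9]3[CH:7]=[CH:4][C@@H:1]2[CH2:3][CH2:6]3)co1>>c1cc(-[c:5]2[cH:1][cH:4][cH:7][cH:9][cH:8]2)co1.[CH2:3]=[CH2:6]`.

B: What can be read off it before any energy comes in?

A: The step drawn here, read from left to right, is a retro-Diels-Alder loss of an alkene from a bicyclooctadiene to an arene.

B: Then take me through the atoms.

A: The ring of six carbons holds C1, C4, C7, C9, C8 and C5, with double bonds at C4-C7 and C8-C5, and C5 carries the furan ring. C1 and C9 are the bridgeheads. C3 and C6 form the two-carbon bridge between them, so C1-C3 and C9-C6 are the two bonds that break, and C6-C3 rises to a double bond in the ethylene that leaves.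

B: How did the forecaster get from there to a barrier?

A: It reasoned that the new benzene ring would pull hard on the step. It also argued that two ordinary carbon-carbon single bonds would still have to be paid for.

B: Anything from the substituent?

A: The forecaster thought that the furan ring could lend slight help to the stretching bonds. The forecaster concluded that these pulls would settle the barrier.

B: Would the two bonds stretch evenly?

A: The forecaster expected an imbalance. C1 stands next to C5, which bears the furan ring, and C9 has no such neighbour. The forecaster reasoned that stretching C1-C3 would build charge or spin that the furan ring could stabilise, which is probably mistaken, since charge or spin at C1 spreads to C7 and C8, not to the furan-bearing C5. It expected C1-C3 to be clearly longer than C9-C6 at the transition state, with both bonds still partly bonded.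

B: And the overall look of that structure?

A: The forecaster pictured both bridge bonds stretched to mid-range and the ethylene double bond still unfinished. It concluded that the transition state would be central, neither near the reactant nor near the products.

B: Now the calculation, starting with the lengths. What happens to the bridge bond at C1?

A: The calculation sets out from C1-C3 at 1.57 Å at the reactant end of the path and comes to C1-C3 at 2.08 Å at the transition state. The forecast of 2.35 Å for C1-C3 is 0.27 Å longer than the calculated value.

B: And the bond at C9?

A: There the optimised structures have C9-C6 at 1.57 Å at the reactant end of the path and C9-C6 at 2.12 Å at the transition state. The forecast of 2.20 Å for C9-C6 is 0.08 Å longer than the calculated value and counts as a hit.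

B: Side by side?

A: C1-C3 at the transition state, 2.08 Å, is shorter than C9-C6, 2.12 Å.

B: How high is the climb, then?

A: The level is ωB97M-V/def2-TZVP//B3LYP-D3(BJ)/def2-SVP in the gas phase, the energies are given in free energy (harmonic, 1 atm) and a barrier is counted from the minimum at the reactant end of the path, unless something else is named. Overall the step has a reaction energy that comes to -9.7 kcal/mol between the minima at the two ends of the path, in free energy (harmonic, 1 atm) at ωB97M-V/def2-TZVP//B3LYP-D3(BJ)/def2-SVP in the gas phase. On the way stands a barrier that comes to 32.9 kcal/mol above the minimum at the reactant end of the path, in free energy (harmonic, 1 atm) at ωB97M-V/def2-TZVP//B3LYP-D3(BJ)/def2-SVP in the gas phase. The blind forecast of 34.0 kcal/mol for the barrier in free energy (harmonic, 1 atm) above the minimum at the reactant end of the path at ωB97M-V/def2-TZVP//B3LYP-D3(BJ)/def2-SVP in the gas phase lies 1.1 kcal/mol over the calculated value and counts as a hit.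

B: What do the bonds themselves look like at the top of that climb?

A: The bond orders are of Wiberg's kind, in the IAO basis and the charges are IAO charges, at B3LYP-D3(BJ)/def2-SVP. The two bridge bonds carry a bond order of 0.49 for C1-C3 at the transition state and a bond order of 0.46 for C9-C6. The departing ethylene has a bond order of 1.43 for C6-C3. The two double bonds of the ring carry a bond order of 1.66 for C4-C7 and a bond order of 1.58 for C8-C5.

B: And taken along the whole path?

A: Along the path the bonds change in one stage, with a synchronicity of 0.97 at the transition state.

B: How far have the two bridge bonds come?

A: C1-C3 has covered 49% of the way to its product bond order at the transition state, and C9-C6 has covered 52% of the way to its product bond order. The two breaking bonds have made 50% of their change in bond order on average. The blind forecast that the transition state would be central holds: the saddle point is central.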